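Bonds to make and break in `COC(=O)OC(C)(C)[C:5]#[CH:4].C[S:7][OH:1]>>COC(=O)OC(C)(C)/[CH:5]=[CH:4]/[S@:7](C)=[O:1]`: C5-H1 forms, C4-S7 forms, O1-H1 breaks. The step drawn here, read from left to right, is a syn addition of a sulfenic acid to an alkyne over five centres, giving the vinyl sulfoxide. Partner A is `[CH:4]#[C:5]C(C)(C)OC(=O)OC`, which bears C4 and C5, and partner B is `C[S:7][OH:1]`, which bears O1, H1 and S7.

Read the atoms off the drawing. C4 is the terminal alkyne carbon and still carries its own hydrogen. C5 is the inner alkyne carbon, attached to a quaternary carbon that bears two methyl groups and the oxygen of the methyl carbonate group. S7 carries a methyl group and O1, and H1 is attached to O1. H1 has to end up on C5, and S7 has to end up on C4. In the product the two alkyne carbons are joined by a drawn double bond, and so are S7 and O1.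

Open questions for this step. How far has each of the three bonds come at the saddle point? Does the hydrogen leave O1 and arrive at C5 as one motion? Which partner gives electrons? How high is the barrier, and where does the step end?

Geometry comes next. The saddle point has 1.49 Å for C5-H1 and 2.30 Å for C4-S7 and 1.13 Å for O1-H1 at the transition state. For comparison, the two ends of the path show O1-H1 measuring 0.97 Å at the reactant end of the path, C5-H1 measuring 1.10 Å at the product end of the path and C4-S7 measuring 1.82 Å.

How far has each bond come? By bond order is meant the Wiberg bond order in the IAO basis, by charge the IAO charge, at B3LYP-D3(BJ)/def2-SVP. On that scale, C4-S7 stands at 50% of its change in bond order at the transition state, and C5-H1 stands at 34% of its change in bond order. O1-H1 stands at 35% of its change in bond order. At the transition state, C4-S7 is further along than C5-H1. On the motion of the hydrogen, along the path O1-H1 and C5-H1 change together, and O1-H1 and C5-H1 are about equally far along at the transition state.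

Where on the path does this point lie? This is an early transition state, and on average the three forming and breaking bonds stand at 40% of their change in bond order at the transition state. How many stages does the path have? The path has a single stage.

Which atoms carry the motion across the saddle point? The optimised structure has a single imaginary frequency of 681i cm-1. Of the stretching of the three forming and breaking bonds in the imaginary mode, C5-H1 makes up 60%, and of the stretching of the three forming and breaking bonds in the imaginary mode, O1-H1 makes up 38%.

Now the electrons. Partner B has given up 0.22 e of charge at the transition state, and partner A has taken up 0.22 e of charge at the transition state. On the orbital side, the gap from the HOMO of partner A to the LUMO of partner B at B3LYP-D3(BJ)/def2-SVP, 7.3 eV, is larger than the gap from the HOMO of partner B to the LUMO of partner A at B3LYP-D3(BJ)/def2-SVP, 6.7 eV. On the sulfur, the calculation has S7 with a charge of 0.32 e at the reactant end of the path, then S7 with a charge of 0.65 e at the transition state.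

Energies come in here. Energies are given in electronic energy at ωB97M-V/def2-TZVP//B3LYP-D3(BJ)/def2-SVP in the gas phase, unless something else is named, and a barrier is counted from the separated molecules. How high is the barrier? One set of structures, the saddle point and the minima on both sides as optimised at B3LYP-D3(BJ)/def2-SVP, gives a barrier in electronic energy above the separated molecules in the gas phase of 3.8 kcal/mol at B3LYP-D3(BJ)/def2-SVP, 11.1 kcal/mol at M06-2X/def2-TZVP, 2.9 kcal/mol at PBE0-D3(BJ)/def2-TZVP, 8.6 kcal/mol at ωB97X-D/def2-SVP and 10.2 kcal/mol at ωB97M-V/def2-TZVP.

What does it cost to bend each partner into shape, and what does their interaction return? The 17.8 kcal/mol of electronic energy to distort partner A, the 16.1 kcal/mol of electronic energy to distort partner B and the electronic interaction energy of -30.1 kcal/mol between them add up to the barrier of 3.8 kcal/mol in electronic energy above the separated molecules at B3LYP-D3(BJ)/def2-SVP in the gas phase.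

Where does the step end? The step closes with a reaction energy of -34.3 kcal/mol between the separate, relaxed molecules of the two sides, in electronic energy at ωB97M-V/def2-TZVP//B3LYP-D3(BJ)/def2-SVP in the gas phase.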